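Notes on this one. The groups at the reacting atoms in `CC(=O)[N-:8][N+:1](C)=[CH2:3].CO[CH:2]=[CH2:5]>>CO[C@@H:2]1[CH2:3][N:1](C)[N:8](C(C)=O)[CH2:5]1`: an acetyl group on N8, a methyl group on N1, two hydrogens on C3, a methoxy group and one hydrogen on C2, two hydrogens on C5. The step drawn here, read from left to right, is a 1,3-dipolar cycloaddition of an azomethine imine to an alkene. The azomethine imine `[CH2:3]=[N+:1](C)[N-:8]C(C)=O` is a chain of three atoms, C3, N1 and N8. N1 carries the formal plus charge and is double-bonded to C3; N8 carries the formal minus charge and is singly bonded to N1 and to the acetyl carbonyl carbon. The alkene `[CH2:5]=[CH:2]OC` has its double bond between C2 and C5, with the oxygen of the methoxy group attached at C2 and with C5 as the methylene end. Two bonds form, both between the two molecules. C3-C2 is a new bond joining the methylene end of the azomethine imine to the methoxy-bearing carbon. N8-C5 is a new bond joining the acetyl-bearing nitrogen to the methylene end of the alkene. In the same step C3-N1 drops to a single bond and C2-C5 drops to a single bond. New in the product `CO[C@@H:2]1[CH2:3][N:1](C)[N:8](C(C)=O)[CH2:5]1` is a five-membered ring of three carbons and two adjacent nitrogens; both formal charges are gone, N1 now has three single bonds, and C2, drawn as a stereocentre, bears the methoxy group. The two barriers told here count from the separated molecules; in this class two molecules meet at the saddle point; all at B3LYP-D3(BJ)/def2-SVP, geometries and harmonic frequencies too, as ideal gases at 298.15 K and 1 atm each. The Gibbs free energy of activation is the electronic barrier plus the changes in zero-point energy and thermal enthalpy, plus the entropy term, which is minus the temperature times the change in entropy. This step's barrier is 12.6 kcal/mol in electronic energy and 26.7 kcal/mol in free energy: a correction of +14.1 kcal/mol. By itself the entropy term is +13.5 kcal/mol: two molecules that moved freely are one unit at the saddle point, and that motion is now vibration. 101 of this class's steps give a median correction of +14.6 kcal/mol; their middle four fifths span +13.8 kcal/mol to +15.4 kcal/mol; the step told here lies inside that range. The rule to carry over: electronic barrier plus 14.6 kcal/mol gives the barrier in free energy, within 0.8 kcal/mol for at least four in five counted steps. For this step the sum is 27.2 kcal/mol, the computed barrier 26.7 kcal/mol: a gap of 0.5 kcal/mol, inside the margin.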